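Trust nothing that is not drawn, and begin with the drawing: `O=c1o[cH:4][cH:8][cH:3][cH:2]1.CS[C:9](C)=[CH2:5]>>CS[C@@:9]1(C)[C@H:4]2OC(=O)[C@H:2]([CH:3]=[CH:8]2)[CH2:5]1`. In the six-membered ring of `O=c1[cH:2][cH:3][cH:8][cH:4]o1`, C2 sits next to the carbonyl carbon and C4 sits next to the ring oxygen, with C3 and C8 between them. In `[CH2:5]=[C:9](C)SC`, C9 bears a methyl group and a methylthio group, while C5 is a plain methylene end. As drawn, C2-C5 and C4-C9 form, C3-C8 rises to a double bond, and C5-C9 drops to a single bond. As drawn, from left to right, this step is a Diels-Alder reaction of a 2-pyrone with an alkene.

The forecaster reasoned that the ring would give up delocalization on reaction and would be a reluctant partner. It thought that this loss would weigh on the barrier. It reasoned that the sulfur on C9 would make C5 nucleophilic. The forecaster argued, mistakenly, that the carbonyl would draw electron density from C2 and make that carbon the electrophilic end; in fact the carbonyl makes the far end of the diene, C4, the electrophilic one. From the forecaster's pairing, C2-C5 should form before C4-C9. The forecaster expected no separate intermediate, and the path should pass a single saddle in one stage. The forecaster judged that the transition state should be central, since the reaction should release energy only moderately once the lost conjugation was counted.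

Now to the calculation. Unless something else is named, an energy here is an electronic energy at B3LYP-D3(BJ)/def2-SVP in the gas phase and a barrier is counted from the complex of the two partners. By bond order is meant the Wiberg bond order in the IAO basis, by charge the IAO charge.

What separates C2 from C5, and C4 from C9, near the start of the stretch? The point at 2% of the stretch of the path in which the bonds change has an electronic energy at B3LYP-D3(BJ)/def2-SVP in the gas phase of 12.6 kcal/mol above the complex of the two partners, with 2.60 Å for C2-C5 (bond order 0.06), 2.69 Å for C4-C9 (0.05).

Where, then, is the saddle point? The transition state lies at 48% of the stretch of the path in which the bonds change. On the position of that saddle, the blind forecast that the transition state would be central holds: early or late is judged here by the bond orders: on average the two forming bonds have come 42% of their way at the transition state (early under 40%, late over 60%), which makes it central; the place on the way, in per cent of the stretch, is a second measure.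

Do C2-C5 and C4-C9 change together, or one after the other? C2-C5 reaches half of its change at 52% of the stretch of the path in which the bonds change, and C4-C9 reaches half of its change at 55% of that stretch. For the sequence, the blind forecast that C2-C5 would change before C4-C9 along the path stays open: the calculation does not settle it. The forecast that the path would run in one stage holds: along the path the bonds change in one stage.

How high is the saddle point? The calculation gives a 31.0 kcal/mol barrier in electronic energy above the complex of the two partners at ωB97M-V/def2-TZVP//B3LYP-D3(BJ)/def2-SVP in the gas phase, beside a 28.1 kcal/mol barrier in electronic energy above the complex of the two partners at B3LYP-D3(BJ)/def2-SVP in the gas phase. The blind forecast of 24.0 kcal/mol for the barrier in electronic energy above the complex of the two partners at B3LYP-D3(BJ)/def2-SVP in the gas phase was 4.1 kcal/mol too low.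

What do C2-C5 and C4-C9 look like beyond the saddle point? The point at 75% of the stretch of the path in which the bonds change has an electronic energy at B3LYP-D3(BJ)/def2-SVP in the gas phase of 16.9 kcal/mol above the complex of the two partners, with 1.90 Å for C2-C5 (bond order 0.76), 1.94 Å for C4-C9 (0.71).

The point at 75% of that stretch is not the path's end: its energy stands 29.6 kcal/mol above the minimum at the product end of the path. The step has a reaction energy of -12.7 kcal/mol in electronic energy between the minima at the two ends of the path at B3LYP-D3(BJ)/def2-SVP in the gas phase.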